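`CC(C)(C)[C:3](=[O:1])[N-:6][N+:9]#[C:4]c1ccc(Cl)cc1`

C4-O1 is the bond to be made, and the step as drawn breaks none: `CC(C)(C)[C:3](=[O:1])[N-:6][N+:9]#[C:4]c1ccc(Cl)cc1>>CC(C)(C)[c:3]1[o:1][c:4](-c2ccc(Cl)cc2)[n:9][n:6]1`. As drawn, from left to right, this step is a ring closure of an N-acyl nitrile imine to a 1,3,4-oxadiazole. The reactant carries a tert-butyl group on C3, and C3 bears O1 as a carbonyl oxygen. C3 is also bonded to N6, which has a formal negative charge. N6 is bonded to N9, which has a formal positive charge and a triple bond to C4, and C4 carries a chlorophenyl group. Along this chain of the reactant, O1 and C4 are four bonds apart. The tert-butyl group and the chlorophenyl group take part in no bond change as drawn.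

The product holds a five-membered ring. Its atoms run C3, O1, C4, N9, N6 and back to C3, with the tert-butyl group still on C3 and the chlorophenyl group still on C4. In the drawn product C3-O1 drops to a single bond and N6-C3 rises to a double bond. C4-N9, triple in the reactant, stands in the product as a ring bond. The formal charges on N6 and N9 are gone from the drawn product.

The setting, unless another is named: electronic energy, B3LYP-D3(BJ)/def2-SVP, the gas phase, with a barrier measured from the minimum at the reactant end of the path. The bond orders are of Wiberg's kind, in the IAO basis. The distance to watch along the path is the one between C4 and O1. 2% into the stretch of the path in which the bonds change, the electronic energy at B3LYP-D3(BJ)/def2-SVP in the gas phase stands at 5.1 kcal/mol above the minimum at the reactant end of the path; C4-O1 is 2.56 Å long (bond order 0.10).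

Where does the transition state lie? 29% of the stretch of the path in which the bonds change lies before the transition state. How high does it stand? The calculation gives a barrier that comes to 6.2 kcal/mol above the minimum at the reactant end of the path, in electronic energy at B3LYP-D3(BJ)/def2-SVP in the gas phase. A second evaluation gives a barrier that comes to 4.8 kcal/mol above the minimum at the reactant end of the path, in electronic energy at ωB97M-V/def2-TZVP//B3LYP-D3(BJ)/def2-SVP in the gas phase. How far has the bond change come at that transition state? Judged by how far the bond change has come at the transition state, 16% (under 40% early, over 60% late), the transition state is early; the per cent of the stretch says where it lies on the way, which is another measure. Along the path the bonds change in one stage. Where along the stretch does C4-O1 reach the midpoint of its change? C4-O1 has made half of its change by 63% of the stretch of the path in which the bonds change.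

Beyond the transition state, C4 and O1 are the atoms to look at once more. 75% into the stretch of the path in which the bonds change, the electronic energy at B3LYP-D3(BJ)/def2-SVP in the gas phase stands at 5.1 kcal/mol below the minimum at the reactant end of the path; C4-O1 is 1.75 Å long (bond order 0.72). The path goes on beyond the point at 75% of that stretch: the energy there is still 28.0 kcal/mol above the minimum at the product end of the path. The calculation finds a reaction energy that comes to -33.1 kcal/mol between the minima at the two ends of the path, in electronic energy at B3LYP-D3(BJ)/def2-SVP in the gas phase. This step's reaction energy is better taken from ωB97M-V/def2-TZVP, which on the same geometries gives -42.9 kcal/mol.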